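The bonds to make and break, read off `COC(=O)c1ccc([CH2:5][C:8]Cl)cc1>>COC(=O)c1ccc(/[CH:5]=[CH:8]/Cl)cc1`: H5-C8 is new on the right, H5-C5 is gone. As drawn, from left to right, this step is a 1,2-shift of hydrogen in a singlet carbene.

Left side, piece by piece. It's a benzene ring with two groups para to each other: a methyl ester and a two-carbon chain. C5 is the chain carbon bonded to the ring, a methylene carrying H5 and one unnamed hydrogen. C8 is the chain end and the carbene centre: a carbon with just two bonds, one to C5 and one to chlorine, and it has no hydrogen at all.

Right side: a beta-chlorostyrene with the ester para on its ring, an alkenyl chloride rather than a carbene. H5 passes from C5 to C8, its direct neighbour, with the two carbons bonded on both sides of the arrow. C5-C8, drawn single on the left, is drawn double on the right. C5 ends up with the ring and the unnamed hydrogen as its two other partners. C8 ends up with chlorine and the former H5. The double bond is drawn trans, with the ring on C5 and the chlorine on C8 on opposite sides.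

Each reaction energy is taken between the reactant and the product, each at its lowest located minimum; the two levels differ in how the energy is computed, not in the structures: the geometries are those of B3LYP-D3(BJ)/def2-SVP; the comparison is of electronic energies in the gas phase. For this step the calculation gives a reaction energy of -64.3 kcal/mol at B3LYP-D3(BJ)/def2-SVP and of -62.9 kcal/mol at B3LYP-D3(BJ)/def2-TZVP, a shift of +1.4 kcal/mol. Within the class, over 117 counted steps, the median shift is +1.5 kcal/mol, with eight of ten between +0.7 kcal/mol and +2.2 kcal/mol; this step is among those counted and lies inside that span. For a further step of this class, add 1.5 kcal/mol to its reaction energy at B3LYP-D3(BJ)/def2-SVP to estimate the one at B3LYP-D3(BJ)/def2-TZVP, usually to within 0.8 kcal/mol, that span's farthest reach from its median; that margin is on the change of level alone. Applied to this step, the rule turns -64.3 kcal/mol into -62.8 kcal/mol (plus 1.5 kcal/mol), where B3LYP-D3(BJ)/def2-TZVP gives -62.9 kcal/mol, a gap of 0.1 kcal/mol, inside the margin.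

How often such an estimate holds was counted on some computed cases of the class; for further cases it may hold less often.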